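Let us begin with what is drawn on the board. The phenyl member is `c1ccc([N+:5](=[CH2:3])[O-:8])cc1.CO[CH:6]=[CH2:9]>>CO[C@H:6]1[O:8][N:5](c2ccccc2)[CH2:3][CH2:9]1`, and the (methoxycarbonyl)methyl member is `COC(=O)C[N+:5](=[CH2:3])[O-:8].CO[CH:6]=[CH2:9]>>COC(=O)C[N:5]1[CH2:3][CH2:9][C@@H:6](OC)[O:8]1`. Both use the same alkene, `[CH2:9]=[CH:6]OC`, with its methoxy group on C6 and a methylene end at C9. On the other partner, C3 is a methylene end as well, N5 carries a formal plus and O8 a formal minus. In each member C3-C9 forms and O8-C6 forms, closing a ring of five atoms: N5, C3, C9, C6 and O8. C3-N5 drops to a single bond and C9-C6 drops to a single bond.

We change one thing, the group on N5: a phenyl ring in one member, a methylene carrying the ester group in the other. N5 takes neither of the two new bonds itself, yet it is joined directly to C3 and to O8, the two atoms that do. The change therefore sits one bond away from both of those atoms. What does it do to the barrier? And what happens at the reacting atoms?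

We need one convention on the board: what follows is electronic energy at ωB97M-V/def2-TZVP on geometries from B3LYP-D3(BJ)/def2-SVP in the gas phase, with each barrier counted from the separated molecules, wherever nothing else is named. From the phenyl member to the (methoxycarbonyl)methyl member the barrier in electronic energy above the separated molecules at ωB97M-V/def2-TZVP//B3LYP-D3(BJ)/def2-SVP in the gas phase goes up by 2.5 kcal/mol, from 7.4 kcal/mol to 9.9 kcal/mol.

Now we look at the two transition states, each on the exo path, each with a ring of five reacting atoms. O8 is bonded directly to N5 and carries the formal minus. We take its new bond to C6 to begin with. How long is O8-C6 in each? O8-C6 at the transition state of the phenyl member, 2.35 Å, is longer than that bond at the transition state of the (methoxycarbonyl)methyl member, 2.29 Å.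

Next we need a definition: bond orders are Wiberg bond orders in the IAO basis, at B3LYP-D3(BJ)/def2-SVP. What, then, of C3-C9, and how far has each new bond come? The two members are about the same in the C3-C9 distance, the share of its change in bond order that C3-C9 has made and the share of its change in bond order that O8-C6 has made, all at the transition state.

Where on the path do these saddle points sit? The transition state is early in both members.

And where does the step end? The reaction energy in electronic energy between the separate, relaxed molecules of the two sides at ωB97M-V/def2-TZVP//B3LYP-D3(BJ)/def2-SVP in the gas phase for the (methoxycarbonyl)methyl member, -41.6 kcal/mol, is higher than that for the phenyl member, -43.4 kcal/mol.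

One further pair of barriers goes on the board. The barrier in electronic energy above the separated molecules at B3LYP-D3(BJ)/def2-SVP in the gas phase for the (methoxycarbonyl)methyl member, 4.0 kcal/mol, is higher than that for the phenyl member, 1.8 kcal/mol.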